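Bonds to make and break, read by atom label off this drawing: `Cl[C:8]1=[CH:5]C[CH:1]=[CH:6]1.N#C[C:4]#[CH:9]>>N#C[C:4]1=[CH:9][C@H:1]2C[C@@H:5]1[C:8](Cl)=[CH:6]2`.

The step drawn here, read from left to right, is a Diels-Alder reaction with an alkyne as the dienophile.

Two bonds form: C5-C4 and C1-C9. No bond breaks outright; the other changes are in bond order. C5-C8 drops to a single bond, C6-C1 drops to a single bond, C8-C6 rises to a double bond, and C4-C9 drops from a triple to a double bond.

Two molecules stand on the left. The diene `Cl[C:8]1=[CH:5]C[CH:1]=[CH:6]1` is a cyclopentadiene: a five-membered carbon ring with its double bonds at C5-C8 and C6-C1, and a methylene carbon between C5 and C1. Its chlorine sits on C8, an inner carbon of the diene, while the diene ends C5 and C1 each carry one hydrogen. The alkyne `[CH:9]#[C:4]C#N` has the cyano group on C4 and one hydrogen on C9.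

One molecule stands on the right, `N#C[C:4]1=[CH:9][C@@H:1]2[CH:6]=[C:8](Cl)[C@H:5]1C2`. C5, the diene end beside the chlorine-bearing carbon, is now bonded to the cyano-bearing C4, and C1 to C9. C1, C9, C4, C5, C8 and C6 make up a six-membered ring, which the methylene carbon bridges between C1 and C5. Both of these bridgehead carbons are drawn as stereocentres.

Everything here is at B3LYP-D3(BJ)/def2-SVP in the gas phase, the geometries and harmonic frequencies too; in this class two molecules become one; each reaction energy is the difference between the separate, relaxed molecules of the two sides: what the product side has, less what the reactant side has; free energies are for ideal gases at 298.15 K, each species at 1 atm. The correction of this step is +16.9 kcal/mol: its reaction energy is -38.4 kcal/mol in electronic energy and -21.5 kcal/mol in free energy. The entropy term alone comes to +13.3 kcal/mol: the product is one molecule where two moved and turned freely, and that motion is now vibration; beside the entropy term stands +3.6 kcal/mol of zero-point energy and thermal enthalpy. Taking every class together, over 22,021 computed steps in which two molecules become one, none larger than 28 non-hydrogen atoms, the corrections centre on a median of +18.1 kcal/mol, with four in five between +16.1 kcal/mol and +19.7 kcal/mol; for a similar step of a class not counted here: add 18.1 kcal/mol to its electronic reaction energy; margin 2.0 kcal/mol. That margin comes from the classes counted, most of them cycloadditions, and does not hold for every class: many steps that join two molecules add only about 15 kcal/mol. The 121 steps counted for this class have their median correction at +16.6 kcal/mol, and four in five of the corrections lie between +15.6 kcal/mol and +19.0 kcal/mol; this step's own correction lies inside that range. On a further step of the class the estimate of the reaction energy in free energy is its electronic reaction energy plus 16.6 kcal/mol, give or take 2.4 kcal/mol, that range's farthest reach from its median; the two margins come from how far the corrections scatter; the error of the level itself is in neither. Worked on this step, the rule by the count of molecules gives -20.3 kcal/mol; computed: -21.5 kcal/mol; 1.2 kcal/mol apart, inside the count's margin of 2.0 kcal/mol. By the class's rule the estimate is -38.4 kcal/mol plus 16.6 kcal/mol, or -21.8 kcal/mol: a gap of 0.3 kcal/mol to the computed -21.5 kcal/mol, inside that rule's margin of 2.4 kcal/mol; of the two the class's rule lands nearer.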